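Which bonds change in the step `C[C:3]#[N+:6][N-:7][C:4](c1ccoc1)=[O:9]>>C[c:3]1[n:6][n:7][c:4](-c2ccoc2)[o:9]1`, and how large is its barrier?

C3 carries a methyl group and is triple-bonded to N6, which bears the formal positive charge. N6 is bonded to N7, which bears the formal negative charge. N7 is bonded to C4, the carbon of a carbonyl group whose oxygen is O9. C4 also bears a furan ring, attached through a ring carbon that has no bond to the furan oxygen. This furan ring carries no reacting atom, and it is the one ring in the reactant. The chain of C3, N6, N7, C4 and O9 is open, with C3 and O9 at its two ends. As drawn, from left to right, this step is a ring closure of an N-acyl nitrile imine to a 1,3,4-oxadiazole.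

One bond forms: C3-O9 is a new bond that joins the two ends of the chain. No bond breaks, so reactant and product are isomers. The other three changes are changes of bond order, read here from a drawing of the product with localised double bonds. C3-N6 drops from a triple bond to a double bond. C4-O9 drops to a single bond. N7-C4 rises to a double bond. The product has a new five-membered ring of C3, N6, N7, C4 and O9, with O9 bonded to both carbons. In this ring, C3 bears the methyl group, C4 bears the furan ring, and N6 and N7 carry no formal charge.

Counted from the reactant at its lowest located minimum: electronic energies, gas phase, geometries from B3LYP-D3(BJ)/def2-SVP throughout. 7.0 kcal/mol at B3LYP-D3(BJ)/def2-SVP, 6.4 kcal/mol at B3LYP-D3(BJ)/def2-TZVP: this step's barrier moves by -0.6 kcal/mol between the two. The class's own record, 97 steps computed alike: a median move of -0.2 kcal/mol, eight of ten from -0.9 kcal/mol to -0.1 kcal/mol: this step lies inside that span. A small median move, -0.2 kcal/mol: what counts on a next step of this class computed alike is the allowance, 0.7 kcal/mol around the barrier at B3LYP-D3(BJ)/def2-SVP with the median added: it held in eight of ten or more of these steps. On this step itself 7.0 kcal/mol with the median added gives 6.8 kcal/mol, 0.4 kcal/mol from the 6.4 kcal/mol at B3LYP-D3(BJ)/def2-TZVP: within that allowance; without the median added the miss is 0.6 kcal/mol; this step is one of the 97 steps counted.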